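`C[C:4]1(C)[CH:2]=[C:7](c2cccc([N+](=O)[O-])c2)[CH:6]=[CH:9][S:8]1`

What does swapping one aryl group on C7 do to the barrier of this step?

I start from the drawing. The 3-nitrophenyl member runs `C[C:4]1(C)[CH:2]=[C:7](c2cccc([N+](=O)[O-])c2)[CH:6]=[CH:9][S:8]1>>C[C:4](C)=[CH:2]/[C:7](c1cccc([N+](=O)[O-])c1)=[CH:6]\[CH:9]=[S:8]`. The 4-bromophenyl member starts from `C[C:4]1(C)[CH:2]=[C:7](c2ccc(Br)cc2)[CH:6]=[CH:9][S:8]1`, and its atoms carry the same labels. The ring has six atoms. C4 carries two methyl groups. C7 carries the aryl group.

One bond breaks: S8-C4. I read the rest off the two sides of the arrow. C4-C2 rises to a double bond. C2-C7 drops to a single bond. C7-C6 rises to a double bond. C6-C9 drops to a single bond. S8-C9 rises to a double bond. The ring is gone, and an open chain ends in a carbon-sulfur double bond.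

Now the change itself. One aryl ring has a nitro group meta to its link to C7. The other has a bromine para to that link. Nothing else differs between the two members.

Where does the group sit? On C7. C7 is neither end of the breaking bond. C2 stands between C7 and C4. C6 and C9 stand between C7 and S8. C7 keeps its neighbours, yet C2-C7 and C7-C6 both change as drawn. The group is next to those changes and further off from the break.

I have three questions. What happens to the barrier? What happens at the saddle point? Where does the step end?

Barriers come first. Barriers are counted from the reactant at its lowest located minimum; unless something else is named they are given in electronic energy, in the gas phase, at ωB97M-V/def2-TZVP//B3LYP-D3(BJ)/def2-SVP. For this pair, from the 4-bromophenyl member to the 3-nitrophenyl member the barrier in electronic energy above the reactant at its lowest located minimum at ωB97M-V/def2-TZVP//B3LYP-D3(BJ)/def2-SVP in the gas phase goes down by 1.9 kcal/mol, from 32.0 kcal/mol to 30.1 kcal/mol.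

Next I take the saddle point of each member. The one bond to ask about is S8-C4. Then I look at its two end atoms, S8 and C4. By bond order is meant the Wiberg bond order in the IAO basis, by charge the IAO charge, at B3LYP-D3(BJ)/def2-SVP. Setting the members side by side, the two members are about the same in the share of its change in bond order that S8-C4 has made, the charge on S8 and the charge on C4, all at the transition state.

Where on the path does the saddle point stand? The transition state is late in both members.

Now the end of the step, the open chain in each member. The reaction energy in electronic energy between the separate, relaxed molecules of the two sides at ωB97M-V/def2-TZVP//B3LYP-D3(BJ)/def2-SVP in the gas phase for the 4-bromophenyl member, 21.2 kcal/mol, and that for the 3-nitrophenyl member, 21.7 kcal/mol, are about the same.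

One pair of barriers remains, from the method that made the geometries. The barrier in electronic energy above the reactant at its lowest located minimum at B3LYP-D3(BJ)/def2-SVP in the gas phase for the 4-bromophenyl member, 23.6 kcal/mol, is higher than that for the 3-nitrophenyl member, 21.7 kcal/mol.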